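I start with what the forecaster had in front of it. It could see the two structures, the bonds that change, the level, the medium and the questions asked. It could see no number of the calculation: no energy, no length, no bond order.

I write the step down: `O=[N+]([O-])c1ccc([N:9]=[N+:8]=[N-:3])cc1.CN(C)[CH:1]=[CH2:2]>>CN(C)[C@H:1]1[N:3]=[N:8][N:9](c2ccc([N+](=O)[O-])cc2)[CH2:2]1`.

As drawn, from left to right, this step is a 1,3-dipolar cycloaddition of an azide to an alkene.

Partner A is `[N-:3]=[N+:8]=[N:9]c1ccc([N+](=O)[O-])cc1`, which bears N3, N8 and N9, and partner B is `[CH2:2]=[CH:1]N(C)C`, which bears C1 and C2.

I read the drawing atom by atom. On partner A, N9 carries the aryl ring, and that ring carries a nitro group. N3 is the terminal nitrogen, and N8 stands between N3 and N9. On partner B, C1 carries the dimethylamino group and C2 is the methylene end. Two bonds form: N9-C2 and N3-C1. They close a ring of five atoms: C1, N3, N8, N9, C2. C2-C1 drops to a single bond. N9-N8 drops to a single bond. That much is fixed by the drawing.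

Now the forecaster's reasoning, step by step. The forecaster reasoned that the dimethylamino group would push electron density onto the carbon-carbon double bond. It reasoned that the nitro group would draw density from the azide and lower its empty orbital. The forecaster expected the main interaction to run from the filled orbital of partner B into the empty orbital of partner A. The forecaster thought the pairing of C1 with N3 would align the orbitals imperfectly. The forecaster judged that this cost should stay modest against so strong a match. A low barrier should result, in its view of the pairing.

Next, the two new bonds. The forecaster reasoned that C2 would be the strongly nucleophilic end. It reasoned that N9-C2 would be considerably advanced at the transition state. The forecaster expected N3-C1 to trail, reasoning that C1 should carry a growing positive charge and mistaking N3 for the nitrogen least able to accept from it, though in an azide the terminal nitrogen is the electrophilic end. The forecaster pictured N9-C2 as the tight contact and N3-C1 as noticeably longer.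

Last, the look of the transition state. The forecaster concluded that a low barrier and a strongly exothermic ring closure should make the transition state early.

Now I turn to the calculation. The path has a single stage.

Energy next. Unless the sentence names something else, read every energy as electronic energy at ωB97M-V/def2-TZVP on geometries from B3LYP-D3(BJ)/def2-SVP in the gas phase and every barrier as measured from the separated molecules.

How does the climb divide between the partners? The electronic distortion energy of partner A at B3LYP-D3(BJ)/def2-SVP in the gas phase, 27.0 kcal/mol, is larger than that of partner B, 7.7 kcal/mol. The 27.0 kcal/mol of electronic energy to distort partner A, the 7.7 kcal/mol of electronic energy to distort partner B and the electronic interaction energy of -20.3 kcal/mol between them add up to the barrier of 14.4 kcal/mol in electronic energy above the separated molecules at B3LYP-D3(BJ)/def2-SVP in the gas phase.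

Now the climb on the convention I fixed. The calculation arrives at a barrier of 22.0 kcal/mol above the separated molecules, in electronic energy at ωB97M-V/def2-TZVP//B3LYP-D3(BJ)/def2-SVP in the gas phase. The blind forecast of 13.0 kcal/mol for the barrier in electronic energy above the separated molecules at ωB97M-V/def2-TZVP//B3LYP-D3(BJ)/def2-SVP in the gas phase came out 9.0 kcal/mol too low.

I note the whole step as well, with a reaction energy of -29.5 kcal/mol between the separate, relaxed molecules of the two sides, in electronic energy at ωB97M-V/def2-TZVP//B3LYP-D3(BJ)/def2-SVP in the gas phase.

On to the geometry, at N9 and C2. The optimised structure has an N9-C2 distance of 2.08 Å at the transition state. The forecast of 2.05 Å for N9-C2 came out 0.03 Å too short, which counts as a hit.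

Then the contact at N3. Here the calculation has an N3-C1 distance of 2.22 Å. The forecast of 2.40 Å for N3-C1 came out 0.18 Å too long.

I want the end point for scale. The path closes with an N9-C2 distance of 1.45 Å at the product end of the path and an N3-C1 distance of 1.50 Å.

How far have the bonds come? I need the terms for that: the charges are IAO charges and the bond orders are of Wiberg's kind, in the IAO basis, at B3LYP-D3(BJ)/def2-SVP. The new bonds carry an N9-C2 bond order of 0.37 at the transition state and an N3-C1 bond order of 0.31. The bonds already present carry an N9-N8 bond order of 1.32, a C2-C1 bond order of 1.42 and an N3-N8 bond order of 2.07.

I put the new bonds on a scale. N9-C2 stands at 38% of its change in bond order, and N3-C1 stands at 33% of its change in bond order. On average the two forming bonds stand at 36% of their change in bond order. The blind forecast that the transition state would be early holds: the transition state is early.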